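Start at the reactant end of the path, where every bond still stands as drawn: `Clc1cccc([C:8]2=[CH:11][CH2:10][CH:4]=[CH:9][CH2:3]2)c1>>Clc1cccc(-[c:8]2[cH:11][cH:10][cH:4][cH:9][cH:3]2)c1.[H][H]`. The step drawn here, read from left to right, is a loss of dihydrogen from a cyclohexa-1,4-diene to an arene.

The left side is one neutral molecule, `Clc1cccc([C:8]2=[CH:11][CH2:10][CH:4]=[CH:9][CH2:3]2)c1`, a carbon ring with a chlorophenyl group on it. The right side holds two neutral molecules: the biaryl `Clc1cccc(-[c:8]2[cH:11][cH:10][cH:4][cH:9][cH:3]2)c1` and dihydrogen, `[H][H]`. The carbon ring has six atoms. Walk round it from the carbon that bears the chlorophenyl group: C8, C11, C10, C4, C9, C3, and back to C8. The double bonds as drawn are C11-C8 and C9-C4. Between them lie the two saturated ring carbons, C10 and C3, which stand opposite each other, with two ring atoms between them on either way round. Each of these carbons carries two hydrogens, and one of each pair is named here after its carbon: H10 on C10, H3 on C3.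

Now the bonds. One bond forms, H10-H3. Two bonds break, H10-C10 and C3-H3. The two named hydrogens leave as one molecule, and C10 and C3 each keep their other hydrogen. The carbon skeleton stays whole: no carbon-carbon bond forms or breaks, and the ring on the right still has six atoms, now as a benzene ring. The changes within the ring are changes of order. C10-C11, C10-C4, C8-C3 and C3-C9, single on the left, gain double-bond character. C11-C8 and C9-C4, double on the left, become ring bonds of the benzene ring.

What do the reacting atoms carry? C8 bears the chlorophenyl group, joined by a bond drawn single on both sides. C8 is bonded to C3, so this group stands next to one of the two carbons that give up a hydrogen. The other such carbon, C10, has C11 and C4 as neighbours, and each of those carries one hydrogen and no group. C9, the other neighbour of C3, also carries one hydrogen and no group. The chlorine sits on the outer ring, meta to the carbon joined to C8. None of the bonds of that outer ring changes.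

At B3LYP-D3(BJ)/def2-SVP in the gas phase: electronic energies, counted from the minimum at the reactant end of the path; a bond's progress is the share made of its change in Wiberg bond order between the path's two ends. 46.3 kcal/mol up to the saddle point, -2.8 kcal/mol from end to end of the path. At the saddle point H10-H3 measures 1.03 Å (bond order 0.42), H10-C10 measures 1.50 Å (bond order 0.46) and C3-H3 measures 1.50 Å (bond order 0.47). At the saddle point the three forming and breaking bonds have come 47% of their way on the mean; its class, 45 steps computed alike, has a median of 47%, with eight of ten from 46% to 48%: this step lies at that median. Cut in two at their median reaction energy, -3.4 kcal/mol, these steps part so: the more downhill half has its saddle points at a median of 46%, the other half at 48%: in this class the bonds have come less far at the saddle points of the more downhill steps; this step is of the less downhill half. Its class beside two others computed alike, in the order of their median reaction energies; each gives that median and the median of how far the bonds have come at the saddle points: a Diels-Alder reaction with an alkyne as the dienophile, 78 steps: -54.9 kcal/mol, 29%; a Wolff rearrangement, 90 steps: -23.2 kcal/mol, 40%; this step's class, 45 steps: -3.4 kcal/mol, 47%. Eight of ten or more of the steps of this step's class keep within one point of its median; allow for as much on a next step of the class; less far the more downhill that next step is. At the more reliable ωB97M-V/def2-TZVP the median reaction energy for the Wolff rearrangement would be about -33 kcal/mol in place of -23.2 kcal/mol.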